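`CC(=O)O[C@H:6]1[CH2:2][CH:5]=[N:1]1`

C2-C6 is the one bond that has to break. C2-C5 rises to a double bond. N1-C6 rises to a double bond. C5-N1 drops to a single bond. Nothing gets joined that wasn't joined already: the change is one cut and a shift of the double bond. Whole thing, with labels: `CC(=O)O[C@H:6]1[CH2:2][CH:5]=[N:1]1>>CC(=O)O/[CH:6]=[N:1]/[CH:5]=[CH2:2]`.

The reactant is `CC(=O)O[C@H]1CC=N1`. It is a four-membered ring of three carbons and one nitrogen, with one double bond in it, between a carbon and the nitrogen. Note to self: read the labels off `CC(=O)O[C@H:6]1[CH2:2][CH:5]=[N:1]1` with care. Going round the ring, N1 is double-bonded to C5, C5 carries one hydrogen and is joined to C2, C2 is the ring methylene, C2 is joined to C6, and C6 closes back onto N1.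

The ring has a single substituent. C6 is the saturated carbon on nitrogen, and it carries one hydrogen and the acetoxy group, attached through the ester oxygen. C6 is also the stereocentre of the reactant. The bond that goes therefore has the methylene at one end and the acetoxy-bearing carbon at the other.

The product is `C=C/N=C/OC(C)=O`, labelled `CC(=O)O/[CH:6]=[N:1]/[CH:5]=[CH2:2]`. It is an open chain running C2, C5, N1, C6. C2 is now a terminal methylene, double-bonded to C5. C5 keeps its hydrogen and is singly bonded to N1, and N1 is double-bonded to C6. The acetoxy group stays on C6, at the other end of the chain from C2, and C6 keeps its hydrogen too. C6 is no longer a stereocentre. The double bond at C6 is drawn (E), with the acetoxy group and C5 on opposite sides. The methyl and carbonyl of the acetoxy group are the same in both structures.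

46 reactions that we have computed ourselves make up a card of this reaction's class: each, as drawn, a four-electron ring opening of a 1-azetine, each with a path that joins its two ends; all of them are computed here along the path that forms the new carbon-nitrogen double bond in the (E) form, and start from a 1-azetine with a group at position 4, the saturated carbon on nitrogen. A barrier counts from the minimum at the reactant end of the path; all energies are electronic, at ωB97M-V/def2-TZVP//B3LYP-D3(BJ)/def2-SVP in the gas phase. From 26.7 kcal/mol to 34.4 kcal/mol run the middle eight tenths of the card's barriers; the median of all is 30.6 kcal/mol. With each member left out in turn, the median of the others misses its barrier by 2.3 kcal/mol on the mean and comes within two kcal/mol for 59% of them. Made without this reaction, the estimate is 30.6 kcal/mol. The calculation gives a barrier of 29.0 kcal/mol. Among the card's barriers this one lies inside the span that holds eight of ten. The estimate missed by 1.6 kcal/mol, too high; that is smaller than the card's mean error of 2.3 kcal/mol. At the saddle point, C2-C6 measures 2.06 Å to 2.11 Å in eight of ten of the card's reactions, 2.09 Å by the card's estimate and 2.07 Å in the calculation. As judged by how far its bonds have changed, the saddle point is central.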